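`COC1=NC(OC)=C([N+](=O)[O-])[C@H](C[C:6](C)=[O:8])N1C[C@H](O)C[OH:5].[RuH:3]<-1<-2<-3<-4<-56(<-[NH:7](C)CC[O:1]6)<-[cH]6[c]5(C)[cH]1[c]2([cH]3[c]64C)C`

Ru3 carries the hydride H3 and the amine N7 with its proton H7, and the step runs `COC1=NC(OC)=C([N+](=O)[O-])[C@H](C[C:6](C)=[O:8])N1C[C@H](O)C[OH:5].[RuH:3]<-1<-2<-3<-4<-56(<-[NH:7](C)CC[O:1]6)<-[cH]6[c]5(C)[cH]1[c]2([cH]3[c]64C)C>>COC1=NC(OC)=C([N+](=O)[O-])[C@H](C[C@H:6](C)[OH:8])N1C[C@H](O)C[OH:5].[Ru:3]<-1<-2<-3<-4<-56([N:7](CC[O:1]6)C)<-[c]6([cH]1[c]5(C)[cH]2[c]3([cH]46)C)C`. In the starting complex Ru3 bears mesitylene and an amino alkoxide. N7 and O1 close a five-membered ring with Ru3. The ketone at C6 and O8 hangs by a methylene from a six-membered ring bearing a nitro group and two methoxy groups. What happens here is the reduction of a carbonyl group by a ruthenium hydride and the amine bound beside it. By the drawing, C6-H3 and O8-H7 form, and Ru3-H3 and N7-H7 break. The origin of energies and coordinates is OrbMol v2 (a neural network potential). At the start and at the end the two drawn molecules lie together as a single complex.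

The forecaster had the structures, the type of step, the method and a remark on the start, but no number. The forecaster expected H3 and H7 to reach the carbonyl in one concerted, asynchronous step through a six-membered ring. It reasoned that a hydrogen bond from H7 to O8 would first hold and polarise the ketone, that H3 would then move to C6, and that H7 would follow late as O8 gained charge. It judged mesitylene a strong, electron-rich donor that made the hydride on Ru3 fairly basic. It also reasoned that the alkoxide O1 could stabilise the unsaturated metal left behind by donating electrons, which favoured a modest barrier, though O1 would compete with the amido forming at N7 for the same metal orbitals. Against this, it rated the aliphatic methyl ketone only a moderate hydride acceptor, with no aryl group to activate it and a bulky ring near its side chain. It gave the nitro-bearing ring only a slight inductive pull, and it expected the hydroxyl carrying H5 to stabilise the start and the saddle point alike. Since the step traded a carbonyl for an alcohol but left an unsaturated metal, it expected a balance slightly uphill and a saddle point mid-to-late.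

OrbMol v2 approximates ωB97M-V/def2-TZVPD; a small network taught at that level on similar steps corrected its electronic energies. Zero-point energy is missing from the electronic energies, and a hydrogen moves in this step. The zero is the first minimum, with gas-phase electronic energy. This step has a 20.9 kcal/mol barrier. The barrier counts from a single conformer and arrangement of the partners, and a lower one is not ruled out. The guess for the barrier, 9.0 kcal/mol, came out 11.9 kcal/mol too low. The step ends 7.4 kcal/mol above its start, and the end faces a return barrier of 13.5 kcal/mol. On the end minus the start the forecaster named 2.0 kcal/mol, which is 5.4 kcal/mol too low.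

Ru3, H3, C6, O8, H7 and N7 close a six-membered ring. At the transition state the hydride lies nearer to carbon than to the metal but still bridges both, and the proton is on the move. C6-H3 is 1.21 Å at the saddle point; on C6-H3 in the transition state the forecaster named 1.50 Å, which is 0.29 Å too long. At the transition state Ru3-H3 measures 1.90 Å; for Ru3-H3 in the transition structure the guess stood at 1.73 Å, 0.17 Å too short. O8-H7 measures 1.33 Å in the transition structure, and at the saddle point N7-H7 is 1.18 Å. The angle Ru3-H3-C6 is 149° in the transition structure, and at the saddle point the angle N7-H7-O8 comes to 168°. Ru3-N7 comes to 2.10 Å at the saddle point, and O8-C6 is 1.34 Å at the saddle. The hydroxyl that carries H5 ends the chain on the ring nitrogen, and O1 is the alkoxide on Ru3. At the start the contact H5···O1 is 1.6 Å, at the transition state 1.7 Å, at the end 1.7 Å. No bond lengths are given for the start and the end, as too few were checked. A stop on the way, at an ion pair in which only the hydride has moved, is not ruled out by this method, and it would mean a second saddle point.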